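`C[C@H:4]1[O:6][C:2](=O)[CH2:8][CH:3]=[C:7]1C(=O)C(F)(F)F>>C/[CH:4]=[C:7](\C(=O)C(F)(F)F)[CH:3]=[CH2:8].O=[C:2]=[O:6]`

`C[C@H:4]1[O:6][C:2](=O)[CH2:8][CH:3]=[C:7]1c1ccoc1>>C/[CH:4]=[C:7](\c1ccoc1)[CH:3]=[CH2:8].O=[C:2]=[O:6]`

The pair shown is made of two reactions of a single class: each time, from left to right as drawn, a retro-hetero-Diels-Alder loss of carbon dioxide from a 3,6-dihydro-2-pyranone to a diene.

The single change between the two structures is the group on C7: the trifluoroacetyl member carries a trifluoroacetyl group there, the 3-furyl member a 3-furyl group. The trifluoroacetyl group is joined to C7 through its carbonyl carbon, the 3-furyl group through a ring carbon of the furan. On the left-hand side of each reaction stands one molecule, a six-membered ring that holds one oxygen atom. On the right-hand side stand two molecules: an open-chain diene, which carries the changed group, and carbon dioxide, made of C2, O6 and the carbonyl oxygen on C2. Two bonds break in each reaction, C8-C2 and C4-O6. C8-C3 rises to a double bond, C7-C4 rises to a double bond, and O6-C2 rises to a double bond. C3-C7 drops to a single bond. The group therefore stands on an atom whose bonds change. On the left-hand side, C7 is a ring atom next to C4, which bears O6, and two bonds from C8. On the right-hand side, C7 is an inner carbon of the diene, between C3 and C4.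

The structures of reactants and products were optimised once, at B3LYP-D3(BJ)/def2-SVP, and their harmonic frequencies come from that level too; which member has the lower, that is the more negative, reaction energy is said only for differences above 1.0 kcal/mol; right-hand side less left-hand side, taken between the separate, relaxed molecules of the two sides: that is either member's reaction energy; only the kind of energy changes; level and medium stay B3LYP-D3(BJ)/def2-SVP and the gas phase; in the zero-point-corrected energy each molecule's electronic energy is raised by the zero-point energy of its harmonic vibrations.

The trifluoroacetyl member has a reaction energy of 8.7 kcal/mol in electronic energy, the 3-furyl member one of 6.0 kcal/mol, so that the 3-furyl member lies 2.7 kcal/mol lower.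

The reaction energies in the zero-point-corrected energy are 4.9 kcal/mol (the trifluoroacetyl member) and 2.2 kcal/mol (the 3-furyl member); the 3-furyl member's reaction energy is the lower of the two, by 2.7 kcal/mol.

The difference, the 3-furyl member's reaction energy less the trifluoroacetyl member's, is itself a reaction energy: that of a formal exchange, the 3-furyl member's reaction run forwards and the trifluoroacetyl member's run backwards.

The shifts from electronic energy to the zero-point-corrected energy are -3.8 kcal/mol (the trifluoroacetyl member) and -3.8 kcal/mol (the 3-furyl member): the difference stays at -2.7 kcal/mol, the same to the tenth.

For 300 counted pairs from 247 reactions of the class, a pair's difference changes by a median of 0.1 kcal/mol, against 3.7 kcal/mol for a reaction energy alone, both as sizes; in eight pairs out of ten the change is 0.3 kcal/mol or less; 215 pairs can be ranked in electronic energy, and in the zero-point-corrected energy the ranking is unchanged in 206, reversed in none and lost, as too close, in 9; this pair was itself counted for the class.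

For a pair of the class that was not counted, take the difference as it stands in electronic energy and use that value in the zero-point-corrected energy: eight pairs out of ten stay within 0.3 kcal/mol; the ranking is kept in 206 of 215 ranked pairs; one reaction energy alone shifts by 3.7 kcal/mol in the median, at least double the 0.1 kcal/mol of a difference; the 0.3 kcal/mol reflects how the differences scatter, not how accurate the harmonic treatment is.

The rule holds exactly here: the difference is the same to the tenth at both settings; the ranking is the same both times: the 3-furyl member lies lower in electronic energy and in the zero-point-corrected energy.

How often such an estimate holds was counted on some computed cases of the class; for further cases it may hold less often.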